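`C/[N:5]=[CH:3]/[O:9][C:7](=O)C1OCCO1`

N5-C7 has to be made and O9-C7 has to be broken in `C/[N:5]=[CH:3]/[O:9][C:7](=O)C1OCCO1>>C[N:5]([CH:3]=[O:9])[C:7](=O)C1OCCO1`. The step drawn here, read from left to right, is a Mumm rearrangement.

What is the molecule on the left? It is an imidate whose oxygen bears an acyl group. N5 carries a methyl group and stands double-bonded to C3. C3 carries one hydrogen and a single bond to O9. O9 is joined to C7, the carbon of the acyl group, which has its own carbonyl oxygen.

What sits on that acyl carbon? C7 is bonded to a carbon of a ring. The ring is a dioxolane, with five members: two oxygens and three carbons. The carbon that bears the acyl group stands between the two ring oxygens.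

What is the molecule on the right? It is an imide, with one nitrogen between two carbonyl groups. N5 has three single bonds, to the methyl carbon, to C3 and to C7. C3 is now a formyl carbon, with one hydrogen and with O9 as its carbonyl oxygen.

What happens along the chain? C7 passes from O9 to N5. C3-O9 rises to a double bond, and C3-N5 drops to a single bond.

One set of geometries, optimised at B3LYP-D3(BJ)/def2-SVP, serves both levels; the energies are electronic, in the gas phase; reaction energies are differences between the reactant and the product, each at its lowest located minimum. This step's reaction energy reads -22.9 kcal/mol at B3LYP-D3(BJ)/def2-SVP and -21.0 kcal/mol at B3LYP-D3(BJ)/def2-TZVP, a shift of +1.9 kcal/mol. Over 147 counted steps of this class, the shift has a median of +2.1 kcal/mol, eight of ten from +1.2 kcal/mol to +2.8 kcal/mol; among those counted, this step lies inside that span. For a further step of this class, the estimate of the reaction energy at B3LYP-D3(BJ)/def2-TZVP is the value at B3LYP-D3(BJ)/def2-SVP plus 2.1 kcal/mol, with a margin of 0.9 kcal/mol (how far that span reaches from its median); the margin is on the shift between the two levels alone, not on how accurate either level is. This step by the rule: -22.9 kcal/mol plus 2.1 kcal/mol comes to -20.8 kcal/mol; at B3LYP-D3(BJ)/def2-TZVP the calculation gives -21.0 kcal/mol, 0.2 kcal/mol away, inside the margin.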